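The question is how high the barriers are on the four paths by which `C=[N+](C)[N-]C(C)=O` and `C=CCOC` can join into a five-membered ring, and whether the computed barriers single out one of these paths.

All four paths start from the same two molecules, with their reacting atoms labelled as `CC(=O)[N-:7][N+:9](C)=[CH2:1]` and `COC[CH:3]=[CH2:4]`. In the molecule with the acetyl group, C1 is a methylene end doubly bonded to N9, N9 carries a methyl group and a positive formal charge, and N7 carries the acetyl group and a negative formal charge. In the alkene, C3 bears the methoxymethyl group and C4 is the unsubstituted methylene end. The paths differ in which alkene carbon meets which end of the other molecule, and in the name of the transition state, endo or exo.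

With the substituted carbon at nitrogen, C1-C4 and N7-C3 form, as in `CC(=O)[N-:7][N+:9](C)=[CH2:1].COC[CH:3]=[CH2:4]>>COC[C@H:3]1[N:7](C(C)=O)[N:9](C)[CH2:1][CH2:4]1`, and the product is `COC[C@@H:3]1[CH2:4][CH2:1][N:9](C)[N:7]1C(C)=O` on both the endo and the exo path. With the substituted carbon at carbon, C1-C3 and N7-C4 form, as in `CC(=O)[N-:7][N+:9](C)=[CH2:1].COC[CH:3]=[CH2:4]>>COC[C@@H:3]1[CH2:1][N:9](C)[N:7](C(C)=O)[CH2:4]1`. As drawn, the endo path then ends in `COC[C@@H:3]1[CH2:1][N:9](C)[N:7](C(C)=O)[CH2:4]1` and the exo path in `COC[C@H:3]1[CH2:1][N:9](C)[N:7](C(C)=O)[CH2:4]1`. These products are mirror images, and each path gives both equally. On every path, C1-N9 and C3-C4 each drop to a single bond. Two pairings, each with an endo and an exo form, make up the four paths.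

Three things are open. How long are the forming bonds at each transition state, and how far have they come? How high is each barrier? Does any one path stand apart from its rivals?

Bond orders are Wiberg bond orders in the IAO basis, at B3LYP-D3(BJ)/def2-SVP. Start with the pairing that joins C1 to C4 and N7 to C3. The optimised structure has C1-C4 at 2.18 Å and N7-C3 at 2.34 Å at the transition state of the endo substituted carbon at nitrogen path, and the two forming bonds have made 32% of their change in bond order on average. Its rival with the same pairing shows C1-C4 at 2.19 Å and N7-C3 at 2.36 Å at the transition state of the exo substituted carbon at nitrogen path, and the two forming bonds have made 31% of their change in bond order on average.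

The other pairing joins C1 to C3 and N7 to C4. Here the optimised structure has C1-C3 at 2.23 Å and N7-C4 at 2.24 Å at the transition state of the endo substituted carbon at carbon path, and the two forming bonds have made 32% of their change in bond order on average. Its rival with the same pairing shows C1-C3 at 2.27 Å and N7-C4 at 2.28 Å at the transition state of the exo substituted carbon at carbon path, and the two forming bonds have made 30% of their change in bond order on average.

Now the energies. Unless something else is named, an energy here is an electronic energy at ωB97M-V/def2-TZVP on geometries from B3LYP-D3(BJ)/def2-SVP in the gas phase, and a barrier is counted from the separated molecules. For the pairing that joins C1 to C4, the calculation arrives at a 10.3 kcal/mol barrier in electronic energy above the separated molecules at ωB97M-V/def2-TZVP//B3LYP-D3(BJ)/def2-SVP in the gas phase on the endo substituted carbon at nitrogen path. Beside it stands an 11.4 kcal/mol barrier in electronic energy above the separated molecules at ωB97M-V/def2-TZVP//B3LYP-D3(BJ)/def2-SVP in the gas phase on the exo substituted carbon at nitrogen path. For the pairing that joins C1 to C3, the computed structures give an 11.1 kcal/mol barrier in electronic energy above the separated molecules at ωB97M-V/def2-TZVP//B3LYP-D3(BJ)/def2-SVP in the gas phase on the endo substituted carbon at carbon path. Its rival has an 11.6 kcal/mol barrier in electronic energy above the separated molecules at ωB97M-V/def2-TZVP//B3LYP-D3(BJ)/def2-SVP in the gas phase on the exo substituted carbon at carbon path.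

Does any one path stand apart? For the two endo paths, the barrier in electronic energy above the separated molecules at ωB97M-V/def2-TZVP//B3LYP-D3(BJ)/def2-SVP in the gas phase of the endo substituted carbon at carbon path and that of the endo substituted carbon at nitrogen path lie 0.8 kcal/mol apart, which counts as about the same. The endo substituted carbon at nitrogen path and the endo substituted carbon at carbon path lie too close to name a winner. Across all four, the calculation has a range of 1.3 kcal/mol between the lowest and the highest value of the barrier in electronic energy above the separated molecules at ωB97M-V/def2-TZVP//B3LYP-D3(BJ)/def2-SVP in the gas phase in the series. Turning to the exo paths, from the endo substituted carbon at nitrogen path to the exo substituted carbon at nitrogen path the barrier in electronic energy above the separated molecules at ωB97M-V/def2-TZVP//B3LYP-D3(BJ)/def2-SVP in the gas phase goes up by 1.1 kcal/mol, from 10.3 kcal/mol to 11.4 kcal/mol. Likewise, from the endo substituted carbon at nitrogen path to the exo substituted carbon at carbon path the barrier in electronic energy above the separated molecules at ωB97M-V/def2-TZVP//B3LYP-D3(BJ)/def2-SVP in the gas phase goes up by 1.3 kcal/mol, from 10.3 kcal/mol to 11.6 kcal/mol. Between the two exo paths, the barrier in electronic energy above the separated molecules at ωB97M-V/def2-TZVP//B3LYP-D3(BJ)/def2-SVP in the gas phase on the exo substituted carbon at nitrogen path, 11.4 kcal/mol, and that on the exo substituted carbon at carbon path, 11.6 kcal/mol, are about the same.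

What sets the four transition states apart? As for their position on the path, the transition state is early in all four paths. How evenly are the two new bonds made at each of them? In rising order of the synchronicity at the transition state: the exo substituted carbon at nitrogen path, 0.82, and the endo substituted carbon at nitrogen path, 0.83, about the same; the endo substituted carbon at carbon path, 0.93, and the exo substituted carbon at carbon path, 0.93, about the same.

There remain the products. In one product ring the methoxymethyl group stands on the carbon bonded to N7, and in the other it stands on the carbon between two ring methylene groups. In rising order of the reaction energy in electronic energy between the separate, relaxed molecules of the two sides at ωB97M-V/def2-TZVP//B3LYP-D3(BJ)/def2-SVP in the gas phase: the endo substituted carbon at nitrogen path, -53.5 kcal/mol, and the exo substituted carbon at nitrogen path, -53.5 kcal/mol, about the same; the endo substituted carbon at carbon path, -50.5 kcal/mol, and the exo substituted carbon at carbon path, -50.5 kcal/mol, about the same.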